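I start at the reactant end of the path, with the two molecules as drawn: `CC(=O)[N-:7][N+:9](C)=[CH2:1].COC(=O)C[C:3]#[CH:2]>>COC(=O)C[C:3]1=[CH:2][CH2:1][N:9](C)[N:7]1C(C)=O`.

As drawn, from left to right, this step is a 1,3-dipolar cycloaddition of an azomethine imine to an alkyne.

I take the left molecule first. `[CH2:1]=[N+:9](C)[N-:7]C(C)=O` is a chain of three atoms: C1, N9 and N7. C1 is a methylene carbon, doubly bonded to N9. N9 carries a methyl group and the positive formal charge. N7 is bonded to N9, carries the negative formal charge and bears an acetyl group.

Now `[CH:2]#[C:3]CC(=O)OC`. C2 is the terminal alkyne carbon and holds the hydrogen. C3 is the inner alkyne carbon. It bears a methylene group, and that methylene leads to the methyl ester.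

Now the right side, `COC(=O)C[C:3]1=[CH:2][CH2:1][N:9](C)[N:7]1C(C)=O`. I compare it atom by atom. Two bonds form: C1-C2 and N7-C3. Each new bond joins one end of the chain to one alkyne carbon. I walk the new ring: C1, C2, C3, N7, N9, and back to C1. The ring in the product has five atoms. C1-N9 drops to a single bond. C2-C3 is a triple bond on the left and a double bond on the right. N9 forms no new bond. It is the middle atom of the chain, and in the ring it still links C1 to N7. The methyl group stays on N9, the acetyl group on N7, and the ester arm on C3. The product carries no formal charges.

I have the atoms. Now I fix my terms for the walk along the path. By bond order is meant the Wiberg bond order in the IAO basis. What follows is electronic energy at B3LYP-D3(BJ)/def2-SVP in the gas phase, with each barrier counted from the complex of the two partners, wherever nothing else is named.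

Where does the transition state lie? The transition state is reached at 33% of the stretch of the path in which the bonds change.

There I look at C1-C2 and N7-C3. The point at 33% of the stretch of the path in which the bonds change has an electronic energy at B3LYP-D3(BJ)/def2-SVP in the gas phase of 14.9 kcal/mol above the complex of the two partners, with 2.10 Å for C1-C2 (bond order 0.38), 2.44 Å for N7-C3 (0.21).

How far have the two forming bonds come at the transition state? At the transition state the two forming bonds stand, on average, at 29% of their change in bond order; under 40% counts as early and over 60% as late, so it is early; the per cent of the stretch measures something else, the place on the way.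

How high is the barrier? The calculation gives a 14.9 kcal/mol barrier at B3LYP-D3(BJ)/def2-SVP in the gas phase, in electronic energy, above the complex of the two partners. Beside it stands an 18.5 kcal/mol barrier at ωB97M-V/def2-TZVP//B3LYP-D3(BJ)/def2-SVP in the gas phase, in electronic energy, above the complex of the two partners.

Do C1-C2 and N7-C3 change together or one after the other? Along the path C1-C2 changes before N7-C3.

I look again at C1-C2 and N7-C3. The point at 73% of the stretch of the path in which the bonds change has an electronic energy at B3LYP-D3(BJ)/def2-SVP in the gas phase of 10.1 kcal/mol below the complex of the two partners, with 1.57 Å for C1-C2 (bond order 0.93), 1.96 Å for N7-C3 (0.65).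

At 73% of that stretch the path is not yet at its end: the energy there lies 41.0 kcal/mol above the minimum at the product end of the path. The step as a whole has a reaction energy of -51.1 kcal/mol at B3LYP-D3(BJ)/def2-SVP in the gas phase, in electronic energy, between the minima at the two ends of the path.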